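`N#Cc1ccc([C:7]([C:4]2=[C:6]([CH3:8])CCC2)=[O:3])cc1>>N#Cc1ccc(/[C:7](=[C:4]2\CCC[C:6]2=[CH2:8])[OH:3])cc1`

`Fc1c(F)c(F)c([C:7]([C:4]2=[C:6]([CH3:8])CCC2)=[O:3])c(F)c1F>>Fc1c(F)c(F)c(/[C:7](=[C:4]2\CCC[C:6]2=[CH2:8])[OH:3])c(F)c1F`

Each of the two reactions drawn here, read from left to right, is a [1,5] sigmatropic shift of hydrogen from a methyl group, cis to the carbonyl group, to the oxygen of an enone or enal, giving a dienol.

One change separates the two structures: the aryl ring on C7 is a 4-cyanophenyl group in the 4-cyanophenyl member and a pentafluorophenyl group in the pentafluorophenyl member. The rest of the drawing is shared. Each reactant is a ketone: C7 carries O3 as its carbonyl oxygen, the aryl ring, and C4, an atom of a five-membered carbocycle. C4 is double-bonded to its ring neighbour C6, and C6 bears the methyl carbon C8, which holds H8. Three ring methylene groups close the ring from C6 to C4. Note to self: the reacting chain reads O3, C7, C4, C6, C8, H8. In both members H8-C8 breaks and H8-O3 forms. Along the chain, C8-C6 rises to a double bond, C6-C4 drops to a single bond, C4-C7 rises to a double bond, and C7-O3 drops to a single bond. The changed group sits on C7, which is bonded directly to O3, the atom that takes up H8. In the 4-cyanophenyl group the cyano group stands para to C7; in the pentafluorophenyl group each of the five ring carbons not bonded to C7 bears fluorine. Each product is a dienol: C8 is now an exocyclic methylene on C6, C7 is joined to the ring by an exocyclic double bond, and C7 bears a hydroxyl group beside the aryl ring.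

A barrier means, for both members, the height above the reactant at its lowest located minimum; the numbers compared are electronic energies at B3LYP-D3(BJ)/def2-SVP; the geometries come from the gas phase for both media; at 1.0 kcal/mol or less a gap counts as too close to call.

In the gas phase the barrier is 26.8 kcal/mol for the 4-cyanophenyl member and 28.1 kcal/mol for the pentafluorophenyl member; the gap is 1.3 kcal/mol, and the lower barrier is the 4-cyanophenyl member's.

The 4-cyanophenyl member comes to a barrier of 28.0 kcal/mol in a conductor-like polarizable continuum model of acetonitrile, the pentafluorophenyl member to one of 28.9 kcal/mol, a gap of 0.9 kcal/mol: too close to call.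

Set against the gas phase, the conductor-like model of acetonitrile moves the 4-cyanophenyl member's barrier by +1.2 kcal/mol and the pentafluorophenyl member's by +0.8 kcal/mol; the gap between the two, counted as the pentafluorophenyl member's barrier less the 4-cyanophenyl member's, changes from +1.3 kcal/mol to +0.9 kcal/mol, by 0.4 kcal/mol.

For the 75 pairs counted in this class, which 67 reactions make up, a single barrier moves by a median of 1.1 kcal/mol, the gap of a pair by a median of 0.1 kcal/mol, signs left aside; eight of ten gaps keep within 0.3 kcal/mol; 28 of the pairs have a gap that is called in the gas phase: in the conductor-like model of acetonitrile the order is kept in 23 of these, turned round in none and too close to call in 5; this pair is one of those counted.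

Should a further pair of this class come up, the gap in the conductor-like model of acetonitrile is estimated as the gap in the gas phase, plus or minus 0.3 kcal/mol in eight cases of ten; against a gap's 0.1 kcal/mol, a barrier's own median move is 1.1 kcal/mol: twice as much or more; these numbers are on the change of medium alone, not on how true the continuum model is.

This pair's own move of the gap, 0.4 kcal/mol, lies beyond the 0.3 kcal/mol of eight in ten; and the order that is called in the gas phase cannot be called in the conductor-like model of acetonitrile.

How often such an estimate holds was counted on some computed cases of the class; for further cases it may hold less often.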